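Which bonds change in `C=[C:6]([CH:5]=O)/[C:3](O)=[CH:9]\C>>C=[C:6]=[C:3](O)[C@H:9](C)[CH:5]=O`, and how high is the barrier of this step? In this step a carbon-carbon bond forms, a carbon-carbon bond breaks, a carbon-carbon single bond becomes a double bond and a carbon-carbon double bond becomes a single bond; the steps of its class, steps that start from one molecule, taken from two public data sets and computed anew, all share this pattern of bonds between the same elements. For the class it counts which bonds change and which of them share an atom, nothing else in the molecule; no member has more than 10 non-hydrogen atoms.

In the reactant, C6 bears a formyl group, whose carbon is C5, and a methylene end joined to it by a double bond. C5 carries one hydrogen and a doubly bonded oxygen. A single bond links C6 to C3, and C3 carries a hydroxyl group and stands in a double bond to C9. C9 carries one hydrogen and a methyl group. The reactant is open-chain, with its two carbon-carbon double bonds on either side of C3-C6 and the formyl group on C6, one of the two atoms of that link. C6-C5 breaks and C5-C9 forms in the same step, which gives the formyl carbon a new partner. C3-C9 drops to a single bond, and C3-C6 rises to a double bond. At the saddle point, C3, C5, C6 and C9 form a ring of four atoms. In the product, C6 stands in double bonds to both the methylene carbon and C3, and C9, a stereocentre as drawn, bears the formyl group beside its hydrogen and methyl group.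

Both barriers count from the minimum at the reactant end of the path, at B3LYP-D3(BJ)/def2-SVP in the gas phase, with geometries and harmonic frequencies of that level; in this class one molecule passes through the saddle point. At absolute zero the vibrations still hold energy, the zero-point energy; its change up to the saddle point corrects the electronic barrier. With zero-point energy the barrier of this step reads 65.7 kcal/mol, in electronic energy 68.2 kcal/mol: they differ by the correction, -2.5 kcal/mol. Over 812 counted steps of the class: a median correction of -2.6 kcal/mol, -3.5 kcal/mol to -1.4 kcal/mol for four in five; this step's correction lies inside that range. The rule to carry over: electronic barrier less 2.6 kcal/mol gives the barrier with zero-point energy, within 1.2 kcal/mol for at least four in five counted steps. On this step the rule predicts 65.6 kcal/mol, the calculation finds 65.7 kcal/mol, 0.1 kcal/mol away, inside the margin.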